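What barrier does the methanethiolate face on this substrate, and how close is its sulfur at the transition state?

Begin with the drawn structures: `c1(ccc(C(F)(F)F)cc1)/[CH:7]=[CH:4]/[C:6](N1C(=O)CCCCC1)=O.C[S-:1]>>C1CCCN(/[C:6]([O-])=[CH:4]\[C@@H:7](c2ccc(cc2)C(F)(F)F)[S:1]C)C(C1)=O`. On the left, C4 and C7 are joined by a double bond. C7 carries the ring with the trifluoromethyl group, and C4 is bonded to C6, a carbonyl carbon attached to a ring nitrogen. That nitrogen belongs to a seven-membered ring, which holds a second carbonyl group. S1 bears the negative charge. On the right, C7-S1 forms, C4-C7 turns into a single bond and C6-C4 rises to a double bond, and the oxygen on C6 ends singly bonded and bears the negative charge. As drawn, the step is a conjugate addition of a thiolate to an unsaturated carbonyl compound.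

Now take a forecast made before any calculation was seen. The forecaster saw the structures, the changing bonds, the method and the questions, but no number. The forecaster reasoned that the ring nitrogen would give C6 little of its lone pair because the ring carbonyl would share it. It reasoned that the trifluoromethyl group would make C7 more electrophilic and would stabilize the growing negative charge. The forecaster expected attack at C7 to cost the conjugation between the alkene and the ring, and it thought the substituent on C7 would keep the barrier from vanishing. The forecaster argued that in the gas phase the bare thiolate would be a strong, soft nucleophile. The forecaster assumed the partners would be bound to each other, and it reasoned that some of this binding would be lost as the sulfur moved in. The forecaster judged that the step should be clearly favourable, so the transition state should be early. It thought the sulfur would remain far from its bonded distance there, and it reasoned that the large, diffuse orbitals of sulfur would allow bonding to begin at long range.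

Now for the calculation. The neural network potential OrbMol v2 yielded both energies and geometries. The potential imitates ωB97M-V/def2-TZVPD. Geometries and energies both carry a correction from a small network trained on similar steps at the potential's target DFT level. In what follows, numbers mean gas-phase electronic energy, counted from the two partners' complex. The calculation returns an 8.2 kcal/mol barrier. The blind guess of 5.0 kcal/mol for the barrier proved 3.2 kcal/mol too low. Next comes a reaction energy of 1.8 kcal/mol between the two end minima. At this level, and counted from the complex, the guess that the step would be clearly favourable did not hold. The start is one located arrangement of the partners, in one conformer, which need not be the lowest.

Turn to the transition state itself. GFN2-xTB supplied charges and Wiberg bond orders. The computed structure has a C7-S1 bond order of 0.21 at the transition state, a C4-C7 bond order of 1.58 and a C6-C4 bond order of 1.16. The substrate has taken up electron density at the saddle point, and the methanethiolate has given up electron density at the transition state. For the new bond to sulfur, the geometries give C7-S1 at 1.90 Å in the path's last minimum and C7-S1 at 2.78 Å at the saddle point. The guess of 2.50 Å for C7-S1 was 0.28 Å too short. The saddle point lies below the separated partners.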